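Student: If a paper quotes one barrier for this cycloaddition, how high is that barrier at other levels of theory?

Tutor: Let us start from the two molecules as they are drawn. The first, `N#C[C:5]#[N+:8][O-:9]`, is a chain in which C5 is triply bonded to N8, N8 carries a formal positive charge, and O9 at the end carries the negative one. A cyano group sits on C5. The second, `O=C[C:1](F)=[CH2:6]`, has a double bond from C1 to C6. C1 bears a fluorine atom and an aldehyde group, while C6 is a plain methylene end. In the product `N#C[C:5]1=[N:8][O:9][CH2:6][C@:1]1(F)C=O`, C5 is joined to C1 and O9 to C6. Two bonds form, C5-C1 and O9-C6. C5-N8 drops to a double bond and C1-C6 drops to a single bond. The drawn product holds a ring of five members, and C1 has become a stereocentre with four different neighbours. At the saddle point the reacting atoms form a ring of five atoms, and the aldehyde's carbonyl group there is s-cis to the reacting C1-C6 double bond.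

Now your question needs an energy, and an energy needs a convention. Please note that what follows is electronic energy at B3LYP-D3(BJ)/def2-SVP in the gas phase wherever nothing else is named, with each barrier counted from the separated molecules. The saddle point and the minima on both sides were optimised at that level, and every other level is a single point on those structures.

How high is the climb at the geometry's own level, and what lies on the other side? The calculation finds a barrier of 13.3 kcal/mol in electronic energy above the separated molecules at B3LYP-D3(BJ)/def2-SVP in the gas phase. For the product side it yields a reaction energy in electronic energy between the separate, relaxed molecules of the two sides at B3LYP-D3(BJ)/def2-SVP in the gas phase that comes to -35.4 kcal/mol.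

What happens when only the basis set is exchanged? Here set against B3LYP-D3(BJ)/def2-SVP, B3LYP-D3(BJ)/6-31G(d)//B3LYP-D3(BJ)/def2-SVP lowers the barrier, counted from the separated molecules, by 2.4 kcal/mol, both in electronic energy in the gas phase. The result is a barrier of 10.9 kcal/mol in electronic energy above the separated molecules at B3LYP-D3(BJ)/6-31G(d)//B3LYP-D3(BJ)/def2-SVP in the gas phase.

Next, which number belongs to the level with the Minnesota name? The single points deliver a barrier of 17.5 kcal/mol in electronic energy above the separated molecules at M06-2X/6-311+G(d,p)//B3LYP-D3(BJ)/def2-SVP in the gas phase. As for the difference, set against B3LYP-D3(BJ)/def2-SVP, M06-2X/6-311+G(d,p)//B3LYP-D3(BJ)/def2-SVP raises the barrier, counted from the separated molecules, by 4.2 kcal/mol, both in electronic energy in the gas phase. The same level has a reaction energy in electronic energy between the separate, relaxed molecules of the two sides at M06-2X/6-311+G(d,p)//B3LYP-D3(BJ)/def2-SVP in the gas phase that comes to -44.0 kcal/mol.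

Two levels remain, and their names begin alike. For the one that shares its basis set with the level just discussed, set against B3LYP-D3(BJ)/def2-SVP, ωB97X-D/6-311+G(d,p)//B3LYP-D3(BJ)/def2-SVP raises the barrier, counted from the separated molecules, by 4.1 kcal/mol, both in electronic energy in the gas phase. For the other, set against B3LYP-D3(BJ)/def2-SVP, ωB97M-V/def2-TZVP//B3LYP-D3(BJ)/def2-SVP raises the barrier, counted from the separated molecules, by 2.8 kcal/mol, both in electronic energy in the gas phase. That last level comes out with a barrier of 16.1 kcal/mol in electronic energy above the separated molecules at ωB97M-V/def2-TZVP//B3LYP-D3(BJ)/def2-SVP in the gas phase.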